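`COC[C:9](COC)=[C:4]=O.C[C:1]#[CH:7]`

C9-C7 and C4-C1 are the two bonds to be made, and C9-C4 and C1-C7 are the two that give up bond order in this reaction: `COC[C:9](COC)=[C:4]=O.C[C:1]#[CH:7]>>COC[C:9]1(COC)[C:4](=O)[C:1](C)=[CH:7]1`. As drawn, from left to right, this step is a [2+2] cycloaddition of a ketene with an alkyne to a cyclobutenone.

What are the two molecules? On the left stands the ketene `COC[C:9](=[C:4]=O)COC`, a chain of three atoms joined by two double bonds: C9, then C4, then an oxygen. What sits on C9? Two identical methoxymethyl groups, each a methylene carbon attached to C9 and carrying a methoxy group. C4 bears nothing beyond its two double bonds. The partner is propyne, `[CH:7]#[C:1]C`, with a triple bond between C1 and C7. C1 bears a methyl group and C7 bears a hydrogen.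

How do the atoms pair up? C9, the carbon with the two methoxymethyl groups, bonds to C7, the alkyne carbon with the hydrogen: that is the new bond C9-C7. C4, the carbon with the oxygen, bonds to C1, the alkyne carbon with the methyl group: that is the new bond C4-C1. And the bonds already present? C9-C4 drops to a single bond, and C1-C7 drops from a triple to a double bond. Neither of these is broken outright. The carbon-oxygen double bond on C4 stays as drawn, and no bond inside the methoxymethyl groups or the methyl group changes.

What is new in the product `COC[C:9]1(COC)[CH:7]=[C:1](C)[C:4]1=O`? A ring of four carbon atoms, C9, C4, C1 and C7, closed by the two new bonds. C9 now bears four carbon neighbours, and C4 is a ketone carbon within the ring.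

B3LYP-D3(BJ)/def2-SVP for energies, geometries and harmonic frequencies alike, ideal gases at 298.15 K and 1 atm each; in this class two molecules meet at the saddle point, and barriers count from the separated molecules. A Gibbs free energy of activation adds to the electronic barrier the changes in zero-point energy, thermal enthalpy and, times minus the temperature, entropy. This reaction's barrier: 25.9 kcal/mol in electronic energy, 38.4 kcal/mol in free energy; the correction is +12.5 kcal/mol. The entropy term alone comes to +12.7 kcal/mol: at the saddle point two molecules move as one unit, and free motion has turned into vibration. Over 70 counted reactions of the class: a median of +11.9 kcal/mol, +10.2 kcal/mol to +13.6 kcal/mol for four in five; here it lies inside that range. Adding 11.9 kcal/mol to the electronic barrier of each of these reactions gave the one in free energy to within 1.7 kcal/mol in at least four cases in five: the margin to keep. This reaction's own sum, 37.8 kcal/mol, misses the computed 38.4 kcal/mol by 0.6 kcal/mol: inside the margin.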